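Noting the groups as drawn, on and next to the reacting atoms: `C[C:9]1(C)[S:4][CH:8]=[CH:1][CH:5]=[C:2]1c1cccc(C#N)c1>>C[C:9](C)=[C:2](c1cccc(C#N)c1)/[CH:5]=[CH:1]\[CH:8]=[S:4]`. C9 carries two methyl groups and is the saturated ring atom, bonded to S4 and C2. C2, its other neighbour, carries a benzene ring, and that benzene ring has a cyano group meta to the point of attachment. S4 bears no group at all. C8, on the far side of S4, bears one hydrogen, and C1 and C5 each bear one hydrogen too.

The reactant is a neutral six-membered ring of five carbons and one sulfur, with two carbon-carbon double bonds inside the ring. Going round it from sulfur: S4, C8, C1, C5, C2, C9, and back to S4, with C8-C1 and C5-C2 drawn double.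

In the reaction S4-C9 breaks and the ring opens. S4-C8 rises to a double bond, C9-C2 rises to a double bond, and C5-C1 rises to a double bond, while C2-C5 drops to a single bond and C1-C8 drops to a single bond. The product is an open-chain thioaldehyde, with S4 now bonded to C8 alone, and its new C5-C1 double bond is drawn cis.

For this reaction's class there is a card (a summary in numbers, counted over reactions of one class), made from 37 reactions that we computed ourselves; as drawn, each is a six-electron ring opening of a 2H-thiopyran, in which the bond from sulfur to the saturated ring carbon breaks, to an open-chain thiocarbonyl compound with a cis middle double bond; without exception they start from 2,2-dimethyl-2H-thiopyran, a 2,2-dimethyl-2H-thiopyran with one further group at position 3, 4, 5 or 6, or a 2H-thiopyran whose only group stands at position 6. All energies here are electronic, at ωB97M-V/def2-TZVP//B3LYP-D3(BJ)/def2-SVP in the gas phase, and a barrier is measured from the minimum at the reactant end of the path. The card's barriers: median 31.6 kcal/mol; eight in ten from 30.2 kcal/mol to 32.4 kcal/mol. Estimating each member by the median of all the others gives a mean absolute error of 1.2 kcal/mol, and 89% of the members come out within two kcal/mol. For this reaction the estimate, the median of the other members, is 31.6 kcal/mol. The calculation on this reaction itself puts the barrier at 30.7 kcal/mol. Against the card's middle eight tenths this barrier lies inside the span. At 0.9 kcal/mol too high, the estimate's miss is smaller than the card's mean error of 1.2 kcal/mol. At the saddle point, S4-C9 spans 2.61 Å to 2.70 Å over the card's middle eight tenths, is estimated at 2.65 Å and calculated at 2.65 Å.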